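What was there to see before any calculation, and what was hidden? The forecaster had the two drawn structures, the list of bonds that change, the level and the medium, and it had no number at all. The reaction as drawn is `C[C:2](C)(C)[C@H:5](N)[CH2:4][O:9]N>>C[C:2](C)(C)[CH2:4][C@H:5](N)[O:9]N`.

Which atoms have to move? On the left, C5 bears the tert-butyl carbon C2, an amino group and a hydrogen. C5 is joined to the methylene carbon C4, which bears O9, and O9 in turn bears an amino group. On the right, C2 is bonded to C4, and C5 bears both O9 and its own amino group. Two bonds break, C2-C5 and C4-O9, and two form, C2-C4 and C5-O9. The reacting atoms form a ring of four atoms at the transition state. The drawing leaves three things open: how long the stretched bonds are, how much bonding remains in them, and what the exchange costs.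

The forecaster reasoned that C2 and O9 would slide in opposite directions in one motion. It pictured both groups bridging the two carbons at once. It reasoned that both migrating atoms would have to pass through stretched, partly formed bonds simultaneously, and it expected the barrier to carry that price. The forecaster thought that a tertiary carbon would tolerate a bridging position better than a methyl group. It reasoned that the amino group on O9 would make lone pairs available for spanning both carbons. The product should gain from pairing both heteroatoms on C5, and the forecaster concluded that the step should run downhill. The forecaster judged that a downhill step forced through one demanding motion should have a central transition state. It guessed a length for the forming C2-C4 and one for the breaking C4-O9, and it guessed a barrier as well.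

Now the calculation, beginning with the question of where the two breaking bonds start. They begin from a C2-C5 distance of 1.57 Å at the reactant end of the path and a C4-O9 distance of 1.41 Å. How far apart are the atoms once the saddle point is reached? For the new bond at the carbon end, the optimised structure has a C2-C4 distance of 2.18 Å at the transition state. The forecast of 2.20 Å for C2-C4 is 0.02 Å longer than the calculated value and counts as a hit. On the oxygen side, the saddle point has a C4-O9 distance of 2.00 Å. The forecast of 1.92 Å for C4-O9 is 0.08 Å shorter than the calculated value and counts as a hit. That leaves two distances at the same point, a C2-C5 distance of 2.43 Å and a C5-O9 distance of 2.38 Å. The new bonds end up at a C2-C4 distance of 1.55 Å at the product end of the path and a C5-O9 distance of 1.45 Å.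

Distances alone cannot say how much bonding survives at the saddle point. Bond orders can, and the charges are IAO charges and the bond orders are of Wiberg's kind, in the IAO basis, at B3LYP-D3(BJ)/def2-SVP. The two bonds on their way out show C2-C5 with a bond order of 0.20 at the transition state and C4-O9 with a bond order of 0.32. The two incoming bonds show C2-C4 with a bond order of 0.35 and C5-O9 with a bond order of 0.11. How much of each change has been done by then? C2-C5 stands at 79% of its change in bond order, and C4-O9 stands at 69% of its change in bond order. On the forming side, C2-C4 stands at 36% of its change in bond order, and C5-O9 stands at 9% of its change in bond order. At the transition state, C2-C4 is further along than C5-O9. Along the path C5-O9 lags behind C2-C5, and along the path C5-O9 lags behind C4-O9. Does the path divide into parts? Along the path the bonds change in one stage. On average the four forming and breaking bonds stand at 48% of their change in bond order at the transition state, with a synchronicity of 0.64 at the transition state. Where does this place the saddle point on the path? The blind forecast that the transition state would be central holds: the transition state is central.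

What happens to the atoms at the centre of the exchange? The oxygen shows O9 with a charge of -0.32 e at the reactant end of the path and O9 with a charge of -0.56 e at the transition state. The carbon it moves toward shows C5 with a charge of -0.01 e at the reactant end of the path and C5 with a charge of 0.13 e at the transition state.

One question remains, the price of all this, and for the energies the level is ωB97M-V/def2-TZVP//B3LYP-D3(BJ)/def2-SVP in the gas phase and the energies are given in electronic energy, unless something else is named; a barrier is counted from the minimum at the reactant end of the path. The step has a -7.9 kcal/mol reaction energy in electronic energy between the minima at the two ends of the path at ωB97M-V/def2-TZVP//B3LYP-D3(BJ)/def2-SVP in the gas phase. How high is the climb to the saddle point? The barrier in electronic energy above the minimum at the reactant end of the path in the gas phase, always with the saddle point and the minima on both sides as optimised at B3LYP-D3(BJ)/def2-SVP, comes to 84.6 kcal/mol at B3LYP-D3(BJ)/def2-SVP, 93.9 kcal/mol at M06-2X/def2-TZVP and 92.9 kcal/mol at ωB97M-V/def2-TZVP. The blind forecast of 45.0 kcal/mol for the barrier in electronic energy above the minimum at the reactant end of the path at ωB97M-V/def2-TZVP//B3LYP-D3(BJ)/def2-SVP in the gas phase lies 47.9 kcal/mol under the calculated value.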